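`COCc1cc[c:9]([O:1]/[C:5](C(F)(F)F)=[N:3]/C)cc1`

Reacting atoms first, as drawn. C5 is the imidate carbon: it carries the trifluoromethyl group, a double bond to N3 and a single bond to O1. N3 carries a methyl group beside that double bond. O1 links C5 to C9, a carbon of a six-membered benzene ring, and the ring has a methoxymethyl group at the position para to C9. The step with its labels: `COCc1cc[c:9]([O:1]/[C:5](C(F)(F)F)=[N:3]/C)cc1>>COCc1cc[c:9]([N:3](C)[C:5](C(F)(F)F)=[O:1])cc1`. As drawn, from left to right, this step is a Chapman rearrangement.

The reactant is an aryl imidate, with the methyl group on N3 and O1 on opposite sides of the C5-N3 double bond. C9 has no hydrogen: its three neighbours are O1 and two ring carbons. N3 has two neighbours, C5 and the methyl carbon, and so it has room for a third. That third neighbour is C9: C9-N3 forms as the new bond of this step. C9-O1 breaks, so C9 still has three neighbours, with N3 in the place of O1. O1-C5 rises to a double bond and C5-N3 drops to a single bond. The bonds from C5 to the trifluoromethyl carbon and from N3 to the methyl carbon stay as drawn, and the methoxymethyl group stays para to C9. In the product, O1 bears C5 alone, as a carbonyl oxygen, and N3 bears three carbons: the methyl carbon, C5 and C9. The product is a tertiary trifluoroacetamide.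

Geometries from B3LYP-D3(BJ)/def2-SVP; on them electronic energies in the gas phase, barriers from the reactant at its lowest located minimum. Between B3LYP/def2-SVP and B3LYP-D3(BJ)/def2-SVP this step's barrier moves by -0.6 kcal/mol: from 44.4 kcal/mol to 43.8 kcal/mol. The 102 steps of its class computed alike show -0.3 kcal/mol in the median for that change, eight of ten between -1.2 kcal/mol and +0.2 kcal/mol: this step lies inside that span. A small median move, -0.3 kcal/mol: on a next step of this class computed alike allow for 0.9 kcal/mol around the barrier at B3LYP/def2-SVP with the median added: so near the sum came to the barrier at B3LYP-D3(BJ)/def2-SVP in eight of ten or more of these steps. For this step the sum is 44.1 kcal/mol and the barrier at B3LYP-D3(BJ)/def2-SVP 43.8 kcal/mol: 0.3 kcal/mol apart, within the allowance.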